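In `C[C:7](C)=[N:3]/[CH:1]=[CH:4]/N>>C[C:7]1(C)[N:3]=[CH:1][CH:4]1N`, two methyl groups sit on C7 and an amino group sits on C4.

In this step, as in every member of its class, a carbon-carbon bond forms, a carbon-nitrogen single bond becomes a double bond, a carbon-carbon double bond becomes a single bond and a carbon-nitrogen double bond becomes a single bond; the members are steps that start from one molecule, all from a public data set and recomputed here. For the class it counts which bonds change and which of them share an atom, nothing else in the molecule; no member has more than 10 non-hydrogen atoms.

What joins those two substituted carbons in the reactant? An open chain runs from C7 through N3 and C1 to C4. A double bond joins C7 to N3, a single bond joins N3 to C1, and a double bond joins C1 to C4. C1 and C4 each carry one hydrogen, and N3 carries none. The molecule has no ring.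

Which bonds change? C7-C4 forms, and it links the two ends of the chain. C1-C4 drops to a single bond. C1-N3 rises to a double bond. C7-N3 drops to a single bond.

What shape do the reacting atoms take at the saddle point? There C7, N3, C1 and C4 form a ring of four atoms.

What is new in the product? It is a cyclic molecule with a ring of four atoms, closed by the new bond, and its one double bond lies in that ring, at C1-N3. C4 and C7 are now the two saturated ring atoms, C4 with the amino group and C7 with the methyl groups.

Both barriers count from the minimum at the reactant end of the path, at B3LYP-D3(BJ)/def2-SVP in the gas phase, with geometries and harmonic frequencies of that level; in this class one molecule passes through the saddle point. To the electronic barrier is added the change in zero-point energy, the energy that a molecule's vibrations keep even at absolute zero. -1.3 kcal/mol: that is the correction of this step, whose barrier is 37.5 kcal/mol in electronic energy and 36.2 kcal/mol with zero-point energy. Over 190 counted steps of the class: a median correction of -0.9 kcal/mol, -1.7 kcal/mol to -0.4 kcal/mol for four in five; this step's correction lies inside that range. With 0.9 kcal/mol taken off, the electronic barrier met the barrier with zero-point energy within 0.8 kcal/mol in at least four of five counted steps; the same serves for a further step of the class. For this step the median correction gives 36.6 kcal/mol, the computed barrier 36.2 kcal/mol: a gap of 0.4 kcal/mol, inside the margin.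

How often such an estimate holds was counted on some computed cases of the class; for further cases it may hold less often.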